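The ring of atoms in which the bonds change can be read from the reaction as drawn: `FC(F)(F)/[CH:8]=[CH:4]/[CH:1]=[CH2:6].c1coc(C[CH:3]=[O:2])c1>>FC(F)(F)[C@H:8]1[CH:4]=[CH:1][CH2:6][C@H:3](Cc2ccco2)[O:2]1`. It runs through C8, C4, C1, C6, C3 and O2. C8 carries the trifluoromethyl group, and C3 is the aldehyde carbon, joined through a methylene group to the furan ring. Two bonds form: C6-C3 forms and C8-O2 forms. In the same step C1-C4 rises to a double bond, C6-C1 drops to a single bond, C4-C8 drops to a single bond and C3-O2 drops to a single bond. The step drawn here, read from left to right, is a hetero-Diels-Alder reaction of a diene with a heterodienophile. At the saddle point the reacting atoms form a ring of six atoms, and the transition state is exo.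

The saddle point and the minima on both sides were optimised at B3LYP-D3(BJ)/def2-SVP, and each other level named here is a single point on those geometries. How high is the barrier at each level? How far does each level shift it from the value at the geometry's own level? What reaction energy does each level assign? Energies are given in electronic energy at B3LYP-D3(BJ)/def2-SVP in the gas phase and a barrier is counted from the separated molecules, unless something else is named.

A change of basis set comes first. Going from B3LYP-D3(BJ)/def2-SVP to B3LYP-D3(BJ)/6-31G(d)//B3LYP-D3(BJ)/def2-SVP, in electronic energy in the gas phase, lowers the barrier, counted from the separated molecules, by 1.4 kcal/mol. The second basis set brings its own shift: going from B3LYP-D3(BJ)/def2-SVP to B3LYP-D3(BJ)/def2-TZVP//B3LYP-D3(BJ)/def2-SVP, in electronic energy in the gas phase, raises the barrier, counted from the separated molecules, by 5.0 kcal/mol. A further level has both another functional and another basis set. Going from B3LYP-D3(BJ)/def2-SVP to PBE0-D3(BJ)/def2-TZVP//B3LYP-D3(BJ)/def2-SVP, in electronic energy in the gas phase, raises the barrier, counted from the separated molecules, by 1.9 kcal/mol. What of the two levels that leave out the dispersion term? Going from B3LYP-D3(BJ)/def2-SVP to B3LYP/6-31G(d)//B3LYP-D3(BJ)/def2-SVP, in electronic energy in the gas phase, raises the barrier, counted from the separated molecules, by 8.8 kcal/mol. For the remaining one, at B3LYP-D3(BJ)/def2-SVP, in electronic energy, the D3(BJ) dispersion term lowers the barrier, counted from the separated molecules, by 10.1 kcal/mol.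

The barriers themselves now stand in the same order of levels, starting from the geometry's own. The calculation gives the step a barrier that comes to 19.5 kcal/mol above the separated molecules, in electronic energy at B3LYP-D3(BJ)/def2-SVP in the gas phase. Next comes a barrier that comes to 18.1 kcal/mol above the separated molecules, in electronic energy at B3LYP-D3(BJ)/6-31G(d)//B3LYP-D3(BJ)/def2-SVP in the gas phase. The second basis set yields a barrier that comes to 24.5 kcal/mol above the separated molecules, in electronic energy at B3LYP-D3(BJ)/def2-TZVP//B3LYP-D3(BJ)/def2-SVP in the gas phase. The step then shows a barrier that comes to 21.4 kcal/mol above the separated molecules, in electronic energy at PBE0-D3(BJ)/def2-TZVP//B3LYP-D3(BJ)/def2-SVP in the gas phase. Of the two levels that leave out the dispersion term, one assigns a barrier that comes to 28.3 kcal/mol above the separated molecules, in electronic energy at B3LYP/6-31G(d)//B3LYP-D3(BJ)/def2-SVP in the gas phase. The other assigns a barrier that comes to 29.6 kcal/mol above the separated molecules, in electronic energy at B3LYP/def2-SVP//B3LYP-D3(BJ)/def2-SVP in the gas phase.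

Now the reaction energies, in that same order. From the reactants to the ring product, the geometry's own level assigns a reaction energy that comes to -28.9 kcal/mol between the separate, relaxed molecules of the two sides, in electronic energy at B3LYP-D3(BJ)/def2-SVP in the gas phase. Next comes a reaction energy that comes to -29.1 kcal/mol between the separate, relaxed molecules of the two sides, in electronic energy at B3LYP-D3(BJ)/6-31G(d)//B3LYP-D3(BJ)/def2-SVP in the gas phase. The second basis set yields a reaction energy that comes to -21.5 kcal/mol between the separate, relaxed molecules of the two sides, in electronic energy at B3LYP-D3(BJ)/def2-TZVP//B3LYP-D3(BJ)/def2-SVP in the gas phase. The step then shows a reaction energy that comes to -31.7 kcal/mol between the separate, relaxed molecules of the two sides, in electronic energy at PBE0-D3(BJ)/def2-TZVP//B3LYP-D3(BJ)/def2-SVP in the gas phase. The last pair of levels begins with a reaction energy that comes to -21.7 kcal/mol between the separate, relaxed molecules of the two sides, in electronic energy at B3LYP/6-31G(d)//B3LYP-D3(BJ)/def2-SVP in the gas phase. It closes with a reaction energy that comes to -21.6 kcal/mol between the separate, relaxed molecules of the two sides, in electronic energy at B3LYP/def2-SVP//B3LYP-D3(BJ)/def2-SVP in the gas phase.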